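`COC(=O)C[C@@:8]1(C)[CH2:7][C:1](=O)[O:9]1`

Reading the drawing: C8 carries a methyl group and a methylene arm that ends in a methyl ester, C7 beside it is a ring methylene with two hydrogens, C1 is a carbonyl carbon, and O9 is the oxygen that links C1 to C8. The step as drawn: `COC(=O)C[C@@:8]1(C)[CH2:7][C:1](=O)[O:9]1>>COC(=O)C[C:8](C)=[CH2:7].O=[C:1]=[O:9]`. As drawn, from left to right, this step is a loss of carbon dioxide from a beta-lactone ([2+2] cycloreversion to an alkene).

The reactant `COC(=O)C[C@@:8]1(C)[CH2:7][C:1](=O)[O:9]1` holds a four-membered ring made of C8, C7, C1 and O9. C8 is a quaternary stereocentre, bonded to O9, C7, the methyl group and the arm. C1 bears a carbonyl oxygen outside the ring and has single bonds to C7 and O9. The ester group stands one methylene away from C8, outside the ring, and none of its bonds change.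

All four ring bonds take part. Two bonds break: C7-C1 and C8-O9. The other two ring bonds are drawn single in the reactant, and each gains a bond order in the products. C7-C8 rises to a double bond, which leaves C7 as a terminal methylene and C8 as an alkene carbon bearing the methyl group and the arm, in `[CH2:7]=[C:8](C)CC(=O)OC`. C8 is no longer a stereocentre. O9-C1 rises to a double bond, and C1 departs with both of its oxygens as `O=C=O`.

Counted from the reactant at its lowest located minimum: electronic energies, gas phase, geometries from B3LYP-D3(BJ)/def2-SVP throughout. +6.3 kcal/mol: by so much this step's barrier moves from B3LYP-D3(BJ)/def2-SVP, 33.4 kcal/mol, to ωB97M-V/def2-TZVP, 39.7 kcal/mol. That move has a median of +6.4 kcal/mol in its class (166 steps computed alike) and runs from +4.3 kcal/mol to +8.0 kcal/mol in eight of ten: this step lies inside that span. In eight of ten or more of these steps the class's median, added to the barrier at B3LYP-D3(BJ)/def2-SVP, gave the barrier at ωB97M-V/def2-TZVP to within 2.1 kcal/mol: on a next step of the class computed alike allow for that much. Held against this step: the sum, 39.8 kcal/mol, lies 0.1 kcal/mol from the barrier at ωB97M-V/def2-TZVP, 39.7 kcal/mol: inside the allowance.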